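`C=CC[N+:3](=[CH2:2])[O-:6].C[C:1](C=O)=[CH2:4]`

Start with the ring of atoms in which the bonds change: C2, N3, O6, C1 and C4, five reacting atoms at the saddle point, and you can pick out each of them in the reaction as drawn, `C=CC[N+:3](=[CH2:2])[O-:6].C[C:1](C=O)=[CH2:4]>>C=CC[N:3]1[CH2:2][CH2:4][C@@:1](C)(C=O)[O:6]1`.

As drawn, from left to right, this step is a 1,3-dipolar cycloaddition of a nitrone to an alkene.

Which molecule is which? On the left you have the nitrone `C=CC[N+:3](=[CH2:2])[O-:6]`. Its N3 carries a formal positive charge and a double bond to the methylene carbon C2, while O6, with a formal negative charge, is attached to N3 by a single bond. The third substituent on N3 is an allyl group, and you will see its own double bond drawn unchanged in the product. Beside the nitrone stands the alkene `[CH2:4]=[C:1](C)C=O`. Its double bond joins the methylene end C4 to C1, and C1 bears a methyl group and a formyl group. The formyl carbon is therefore directly attached to a reacting atom, and its double bond to oxygen is also drawn unchanged on the right. C2 and C4 each carry two hydrogens and no other substituent.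

What has to happen between left and right? Two bonds form. C2-C4 joins the two methylene ends, and O6-C1 joins the nitrone oxygen to the substituted alkene carbon. C2-N3 drops to a single bond, and C4-C1 drops to a single bond. N3-O6 is drawn as a single bond on both sides. The formal charges on N3 and O6 are absent from the right-hand structure.

Where do the groups end up? The product `C=CC[N:3]1[CH2:2][CH2:4][C@@:1](C)(C=O)[O:6]1` has a five-membered ring, which you can read round as N3, C2, C4, C1, O6. N3 keeps its allyl group. C1 now has four neighbours other than hydrogen: O6, C4, the methyl carbon and the formyl carbon. It is drawn with one definite configuration.

The saddle point of this calculation has the exo shape, with the formyl C=O s-cis to the reacting C4-C1 double bond, and the path was followed from that point down to both ends. So how far have C2-C4 and O6-C1 come at that point, and where does this step stand among its like?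

At B3LYP-D3(BJ)/def2-SVP in the gas phase: electronic energies, counted from the complex of the two partners; a bond's progress is the share made of its change in Wiberg bond order between the path's two ends.

11.2 kcal/mol is the barrier, -20.4 kcal/mol the reaction energy.

At the saddle point C2-C4 measures 2.04 Å (bond order 0.47) and O6-C1 measures 2.33 Å (bond order 0.24).

On the mean the two forming bonds have come 36% of their way at the saddle point; the 415 steps of its class computed alike show a median of 39%, eight of ten between 30% and 42%: this step lies inside that span.

Up to a reaction energy of -20.9 kcal/mol, their median, these steps make up the more downhill half, with saddle points at a median of 37%; the other half at 41%: in this class the bonds have come less far at the saddle points of the more downhill steps; this step is of the less downhill half.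

Three classes, computed alike and ordered by their median reaction energies, each with that median and, behind it, the median of how far the bonds have come at its saddle points: a diimide reduction of an alkene, 222 steps: -71.4 kcal/mol, 21%; this step's class, 415 steps: -20.9 kcal/mol, 39%; a 1,5-electrocyclisation of a vinyldiazo compound to a 3H-pyrazole, 58 steps: -2.4 kcal/mol, 41%.

A next step of this step's class has 9 points to allow for around the class's median: eight of ten or more of its steps keep within that; less far the more downhill that next step is. At the more reliable ωB97M-V/def2-TZVP the median reaction energy for the 1,5-electrocyclisation of a vinyldiazo compound to a 3H-pyrazole would be about -9 kcal/mol in place of -2.4 kcal/mol.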